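The bonds that have to be made and altered carry their labels in the reaction as drawn, `COC(=O)[C:2](C#N)=[N+:1]=[N-:4].C1CC[C:5](=[S:6])C1>>COC(=O)[C@:2]1(C#N)[N:1]=[N:4][C:5]2(CCCC2)[S:6]1`: C2-S6 and N4-C5 have to be made, and nothing on the list of changes is broken outright.

As drawn, from left to right, this step is a 1,3-dipolar cycloaddition of a diazo compound to a thiocarbonyl group.

One reactant is `COC(=O)[C:2](C#N)=[N+:1]=[N-:4]`, a diazo compound, methyl cyano(diazo)acetate by name. Its chain of three reacting atoms runs C2, N1, N4: C2 is the diazo carbon, N1 is the nitrogen bonded to it and bears a formal positive charge, and N4 is the end nitrogen and bears a formal negative charge. C2 carries no hydrogen. Its two substituents are a methyl ester group, joined through the carbonyl carbon, and a cyano group, joined through its own carbon.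

The other reactant is `C1CC[C:5](=[S:6])C1`, cyclopentanethione, a ring of five carbon atoms with C5 as one of them. C5 carries S6 through a double bond, and its remaining two neighbours are methylene groups of the ring. S6 has no other neighbour.

The two bonds that form join the two ends of the chain C2, N1, N4 to the two atoms of the carbon-sulfur double bond: C2-S6 forms at the diazo carbon, and N4-C5 forms at the end nitrogen. C2-N1 drops to a single bond, and S6-C5 drops to a single bond. N1-N4 is drawn as a double bond on both sides of the arrow.

In the product, `COC(=O)[C@:2]1(C#N)[N:1]=[N:4][C:5]2(CCCC2)[S:6]1`, the atoms C2, N1, N4, C5 and S6 make up a new ring of five atoms. C5 is now a spiro atom, shared by that ring and the cyclopentane ring. C2 is now a stereocentre with four different neighbours: S6, N1, the ester group and the cyano group. The formal charges on N1 and N4 are gone.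

At the saddle point the reacting atoms form a ring of five atoms. How far have C2-S6 and N4-C5 come at that point?

A bond's progress is the share made of its change in Wiberg bond order from end to end of the path; the energies, electronic, in the gas phase, at B3LYP-D3(BJ)/def2-SVP, count from the complex of the two partners. The step has a barrier of 20.1 kcal/mol and a reaction energy of -6.7 kcal/mol. The saddle point in numbers: C2-S6 2.41 Å (bond order 0.34) and N4-C5 2.09 Å (bond order 0.40). On the mean the two forming bonds have come 38% of their way at the saddle point; the 56 steps of its class computed alike show a median of 32%, eight of ten between 27% and 37%: this step lies at the upper edge of that span, within a point of its end. Up to a reaction energy of -22.0 kcal/mol, their median, these steps make up the more downhill half, with saddle points at a median of 28%; the other half at 36%: in this class the bonds have come less far at the saddle points of the more downhill steps; this step is of the less downhill half. Its class beside two others computed alike, in the order of their median reaction energies; each gives that median and the median of how far the bonds have come at the saddle points: a 1,5-electrocyclisation of a C-vinyl azomethine ylide, 95 steps: -40.9 kcal/mol, 31%; this step's class, 56 steps: -22.0 kcal/mol, 32%; a loss of dinitrogen from a 2,5-disubstituted tetrazole to a nitrile imine, 278 steps: +19.6 kcal/mol, 68%. In this step's class the bonds have come within 5 points of the class's median in eight of ten or more of the steps: so much to allow for on a next step of the class; less far the more downhill that next step is. This step's reaction energy is better taken from ωB97M-V/def2-TZVP, which on the same geometries gives -15.2 kcal/mol. At ωB97M-V/def2-TZVP the median reaction energy for this step's class would be about -30 kcal/mol in place of -22.0 kcal/mol.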